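`[Au+:6]<-1(<-[P:2](C)(C)C)<-[C:5](#[C:3]1c1cccc(-c2nccc3c2C(=[O:1])C(=C(C3=O)OC)N)c1[NH2:4])C`

You begin beside the metal: Au6 holds P2 with its methyl groups, and it holds the alkyne C3-C5, side-on, with a methyl group on C5. Here is the whole step: `[Au+:6]<-1(<-[P:2](C)(C)C)<-[C:5](#[C:3]1c1cccc(-c2nccc3c2C(=[O:1])C(=C(C3=O)OC)N)c1[NH2:4])C>>[Au:6](<-[P:2](C)(C)C)[C:3]1=[C:5](C)[NH2+:4]c2c1cccc2-c1nccc2C(=O)C(OC)=C(C(=[O:1])c12)N`. In the starting complex Au6 holds trimethylphosphine. The origin of both energies and geometries is OrbMol v2 (a neural network potential). What kind of step do you see? The step is the closure of a five-membered ring by a neighbouring heteroatom on a gold-bound alkyne. The neighbour is N4, an amine bonded to H4, and it sits on the benzene ring next to the ring carbon that bears C3. The new ring holds N4, C5, C3 and the benzene carbons between them. On the other side of that benzene ring hangs a pyridine fused to a quinone ring, which carries an amino group, a methoxy group and the carbonyl oxygen O1. As the drawing has it, C5-N4 forms while Au6-C5 breaks. The complex is a cation with one charge, computed without a counterion. The drawing gives you bonds, but how far along is each one at the top of the barrier? Take the forming bond first. At the top of the barrier C5-N4 is 2.38 Å, in the final form 1.50 Å. When does the metal let go of C5? Au6-C5 reads 2.68 Å at the top of the barrier, against 2.30 Å in the starting form and 3.06 Å in the final form. And the other alkyne carbon? Au6-C3 is 2.31 Å in the starting form, 2.12 Å at the top of the barrier and 2.06 Å in the final form. Does the alkyne itself respond by then? At the top of the barrier C3-C5 stands at 1.25 Å; it is 1.23 Å in the starting form and 1.34 Å in the final form. The angle Au6-C3-C5 is 74° in the starting form, 102° at the top of the barrier and 127° in the final form. What happens between H4 and the far carbonyl? The contact H4···O1 is 4.3 Å in the starting form, 2.2 Å at the top of the barrier and 1.8 Å in the final form. Now turn to the energies. OrbMol v2 approximates ωB97M-V/def2-TZVPD; a small network trained at this level on similar steps corrected its electronic energies. The electronic energies hold no zero-point energy. Numbers mean gas-phase electronic energy, measured from the first minimum. The step has an activation barrier of 14.9 kcal/mol. One initial conformer underlies the barrier. Counted from the start, the final form is 11.5 kcal/mol lower, and you pay 26.4 kcal/mol for the reverse step. This is one step of the cycle, from a complex taken as formed.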